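What do the drawn structures say before any energy is known? In `O[O-:2]` the attacking oxygen O2 carries the negative charge and is bonded to a second oxygen that bears a hydrogen. In `CO[CH2:7][Br:1]` the carbon C7 is a methylene group with two neighbours besides its hydrogens: the bromine Br1 and the oxygen of a methoxy group. O2-C7 forms and C7-Br1 breaks in the same step, which gives `COCOO` and `[Br-]`.

How high would one put the saddle point from that alone? The forecaster reasoned that the neighbouring oxygen pushes up the lone pairs of the attacking oxygen, and it reasoned that this should make the anion more reactive than a simple alkoxide. The forecaster thought that a primary carbon should be open to approach from the back. It expected the ether oxygen to steady a partly cationic carbon at the saddle point, and it expected bromide to leave readily. The forecaster judged that a polar medium would not penalise the saddle point much against the reactants. For the reaction energy, the forecaster argued that a stronger bond to carbon would replace a weaker one, and it expected the charge to be better placed on bromide.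

Which convention has to be fixed before a number means anything? For everything below, the level is ωB97M-V/def2-TZVP//B3LYP-D3(BJ)/ma-def2-SVP (with p functions on hydrogen) in a conductor-like polarizable continuum model of acetonitrile and the energies are given in electronic energy, unless something else is named; a barrier is counted from the separated molecules; the geometries were optimised in that medium too. With that settled, the saddle point has a -2.0 kcal/mol barrier in electronic energy above the separated molecules at ωB97M-V/def2-TZVP//B3LYP-D3(BJ)/ma-def2-SVP (with p functions on hydrogen) in a conductor-like polarizable continuum model of acetonitrile. On the height of the step, the blind forecast of 9.0 kcal/mol for the barrier in electronic energy above the separated molecules at ωB97M-V/def2-TZVP//B3LYP-D3(BJ)/ma-def2-SVP (with p functions on hydrogen) in a conductor-like polarizable continuum model of acetonitrile lies 11.0 kcal/mol over the calculated value. The blind forecast of -22.0 kcal/mol for the reaction energy in electronic energy between the separate, relaxed molecules of the two sides at ωB97M-V/def2-TZVP//B3LYP-D3(BJ)/ma-def2-SVP (with p functions on hydrogen) in a conductor-like polarizable continuum model of acetonitrile lies 32.2 kcal/mol over the calculated value.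

What does the kind of energy do to the same saddle point? Going from electronic energy to electronic energy with zero-point energy at B3LYP-D3(BJ)/ma-def2-SVP (with p functions on hydrogen) in a conductor-like polarizable continuum model of acetonitrile moves the barrier, counted from the separated molecules, by 0.9 kcal/mol, which counts as about the same. Going from electronic energy to enthalpy at B3LYP-D3(BJ)/ma-def2-SVP (with p functions on hydrogen) in a conductor-like polarizable continuum model of acetonitrile moves the barrier, counted from the separated molecules, by 0.7 kcal/mol, which counts as about the same. Then comes the free energy: going from electronic energy to free energy (harmonic, 1 atm) at B3LYP-D3(BJ)/ma-def2-SVP (with p functions on hydrogen) in a conductor-like polarizable continuum model of acetonitrile raises the barrier, counted from the separated molecules, by 10.6 kcal/mol. With the other treatment of the low modes, going from electronic energy to free energy (low modes after Grimme, 1 atm) at B3LYP-D3(BJ)/ma-def2-SVP (with p functions on hydrogen) in a conductor-like polarizable continuum model of acetonitrile raises the barrier, counted from the separated molecules, by 11.2 kcal/mol. The standard state names the concentration or pressure at which every species is counted, and for dissolved species the usual choice is a concentration of one mole in each litre. Counted that way, the calculation arrives at a 7.3 kcal/mol barrier in free energy (low modes after Grimme, 1 M) above the separated molecules at ωB97M-V/def2-TZVP//B3LYP-D3(BJ)/ma-def2-SVP (with p functions on hydrogen) in a conductor-like polarizable continuum model of acetonitrile.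

Does the functional matter on fixed geometries? Side by side, on the geometries optimised at B3LYP-D3(BJ)/ma-def2-SVP (with p functions on hydrogen), the saddle point's and those of the minima on both sides, the barrier in electronic energy above the separated molecules in a conductor-like polarizable continuum model of acetonitrile comes to -1.9 kcal/mol at B3LYP-D3(BJ)/ma-def2-SVP (with p functions on hydrogen), -2.2 kcal/mol at M06-2X/def2-TZVP, -0.8 kcal/mol at ωB97X-D/def2-TZVP and -2.0 kcal/mol at ωB97M-V/def2-TZVP.

And the medium? Going from the gas phase to a conductor-like polarizable continuum model of dichloromethane at B3LYP-D3(BJ)/ma-def2-SVP (with p functions on hydrogen), both on the geometries optimised in a conductor-like polarizable continuum model of acetonitrile, in electronic energy, raises the barrier, counted from the separated molecules, by 18.9 kcal/mol. For the medium of the geometries, going from the gas phase to a conductor-like polarizable continuum model of acetonitrile at B3LYP-D3(BJ)/ma-def2-SVP (with p functions on hydrogen), both on the geometries optimised in a conductor-like polarizable continuum model of acetonitrile, in electronic energy, raises the barrier, counted from the separated molecules, by 20.6 kcal/mol. Finally, going from the gas phase to a conductor-like polarizable continuum model of water at B3LYP-D3(BJ)/ma-def2-SVP (with p functions on hydrogen), both on the geometries optimised in a conductor-like polarizable continuum model of acetonitrile, in electronic energy, raises the barrier, counted from the separated molecules, by 20.9 kcal/mol. At this level, and counted from the separated molecules, a polar medium penalises the saddle point more than the forecaster expected.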